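`COC(=O)[C:9](C#N)=[N+:6]=[N-:3].CC/[CH:5]=[N:4]/C`

Let us put the ring on the board: the reacting atoms form a ring of five atoms, running C9, N6, N3, N4, C5 and back to C9. Here is the whole change as drawn: `COC(=O)[C:9](C#N)=[N+:6]=[N-:3].CC/[CH:5]=[N:4]/C>>CC[C@H:5]1[C@@:9](C#N)(C(=O)OC)[N:6]=[N:3][N:4]1C`. As drawn, from left to right, this step is a 1,3-dipolar cycloaddition of a diazo compound to an imine.

Take the left-hand partner. C9 carries a cyano group and a methyl ester group and is double-bonded to N6, which bears a formal positive charge. N6 is double-bonded in turn to N3, which bears a formal negative charge. Now the right-hand partner. C5 carries an ethyl group and a hydrogen and is double-bonded to N4, and N4 carries a methyl group.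

Two bonds form: C9-C5 and N3-N4. As drawn, C9-N6 drops to a single bond, and C5-N4 drops to a single bond. Neither partner holds a ring as drawn. The product holds one of five atoms, with N6 and N3 joined by a double bond. C9 and C5 are stereocentres in the drawn product, C9 with its cyano and ester groups, C5 with its ethyl group and hydrogen.

Now we walk the path from the reactant end. For the heights, unless something else is named, barriers are counted from the complex of the two partners and given in electronic energy, in the gas phase, at B3LYP-D3(BJ)/def2-SVP. One more convention: the bond orders are of Wiberg's kind, in the IAO basis and the charges are IAO charges.

Our eyes stay on two pairs of atoms, C9 with C5 and N3 with N4. Once 2% of the stretch of the path in which the bonds change lies behind, the electronic energy at B3LYP-D3(BJ)/def2-SVP in the gas phase has come to 15.1 kcal/mol above the complex of the two partners; C9-C5 measures 2.59 Å (bond order 0.06), N3-N4 measures 2.41 Å (0.06).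

Where does the transition state lie? The transition state comes at 43% of the stretch of the path in which the bonds change.

How high is the barrier? The calculation gives a barrier that comes to 29.9 kcal/mol above the complex of the two partners, in electronic energy at B3LYP-D3(BJ)/def2-SVP in the gas phase. Right beside it stands a barrier that comes to 31.6 kcal/mol above the complex of the two partners, in electronic energy at ωB97M-V/def2-TZVP//B3LYP-D3(BJ)/def2-SVP in the gas phase.

Is this saddle point early, central or late? Early or late is judged here by the bond orders: on average the two forming bonds have come 43% of their way at the transition state (early under 40%, late over 60%), which makes it central; the place on the way, in per cent of the stretch, is a second measure. Along the path the bonds change in one stage.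

We walk on along the path and return to the same two pairs, C9 with C5 and N3 with N4. Once 97% of the stretch of the path in which the bonds change lies behind, the electronic energy at B3LYP-D3(BJ)/def2-SVP in the gas phase has come to 2.7 kcal/mol above the complex of the two partners; C9-C5 measures 1.57 Å (bond order 0.93), N3-N4 measures 1.40 Å (1.08). At 97% of that stretch the path is not yet at its end: the energy there lies 7.9 kcal/mol above the minimum at the product end of the path. The step as a whole carries a reaction energy that comes to -5.2 kcal/mol between the minima at the two ends of the path, in electronic energy at B3LYP-D3(BJ)/def2-SVP in the gas phase.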